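`C[C:4]1=[C:6](C2CCC2)[CH2:8][O:1][S@:7](=O)[CH2:9]1`

Notes on the sultine step, for later. Start with the ring: six atoms, C4, C6, C8, O1, S7 and C9, joined in that sequence, with C9 bound back to C4, all of them in the drawn reactant `C[C:4]1=[C:6](C2CCC2)[CH2:8][O:1][S@:7](=O)[CH2:9]1`. C4 and C6 share the ring's double bond. C4 carries a methyl group, C6 a cyclobutyl group. C8 and C9 are the two methylene carbons, C8 bound to O1 and C9 bound to S7. S7 holds one more oxygen, outside the ring, as a sulfur-oxygen double bond.

Here is the whole step with labels on the reacting atoms: `C[C:4]1=[C:6](C2CCC2)[CH2:8][O:1][S@:7](=O)[CH2:9]1>>C[C:4]([C:6](C1CCC1)=[CH2:8])=[CH2:9].O=[S:7]=[O:1]`. As drawn, from left to right, this step is a retro-hetero-Diels-Alder loss of sulfur dioxide from a sultine to a diene.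

Reading the two sides against each other, C9-S7 breaks and C8-O1 breaks. C9-C4 rises to a double bond, C6-C8 rises to a double bond, and C4-C6 drops to a single bond. O1-S7 rises to a double bond, and S7 leaves with both of its oxygens as `O=S=O`. The carbon part is the diene `[CH2:9]=[C:4](C)[C:6](=[CH2:8])C1CCC1`, with the methyl group still on C4 and the cyclobutyl group still on C6. The reacting atoms form a ring of six atoms in the transition state too, and the calculation has that transition state as endo.

Conventions: unless something else is named, an energy here is an electronic energy at B3LYP-D3(BJ)/def2-SVP in the gas phase and a barrier is counted from the minimum at the reactant end of the path. Likewise, by bond order is meant the Wiberg bond order in the IAO basis, by charge the IAO charge.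

The path has a single stage. The bonds to read along it are C9-S7 and C8-O1: the point at 3% of the stretch of the path in which the bonds change has an electronic energy at B3LYP-D3(BJ)/def2-SVP in the gas phase of 3.4 kcal/mol above the minimum at the reactant end of the path, with 1.98 Å for C9-S7 (bond order 0.74), 1.49 Å for C8-O1 (0.87).

Where does the transition state lie? The transition state lies at 39% of the stretch of the path in which the bonds change. How high is that transition state? The climb comes out as a barrier of 15.8 kcal/mol in electronic energy above the minimum at the reactant end of the path at B3LYP-D3(BJ)/def2-SVP in the gas phase. Beside it stands a barrier of 20.2 kcal/mol in electronic energy above the minimum at the reactant end of the path at ωB97M-V/def2-TZVP//B3LYP-D3(BJ)/def2-SVP in the gas phase.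

Now back to the atoms C9, S7, C8 and O1. How far have the two breaking bonds come at the transition state? The two breaking bonds have made 52% of their change in bond order at the transition state, on average: by that measure (under 40% early, over 60% late) it is central; where it lies on the way, in per cent of the stretch, is another measure.

Again the atoms to look at are S7, C9, C8 and O1: the point at 100% of the stretch of the path in which the bonds change has an electronic energy at B3LYP-D3(BJ)/def2-SVP in the gas phase of 6.9 kcal/mol above the minimum at the reactant end of the path, with 2.70 Å for C9-S7 (bond order 0.12), 2.68 Å for C8-O1 (0.05). From the point at 100% of that stretch the energy has 2.0 kcal/mol yet to fall to the minimum at the product end of the path. The calculation gives a reaction energy of 4.9 kcal/mol in electronic energy between the minima at the two ends of the path at B3LYP-D3(BJ)/def2-SVP in the gas phase.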